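Take the bonds to be made and broken in `CC(C)[N:4]=[N+:3]=[N-:6].COC(=O)C[C:1]#[CH:5]>>COC(=O)C[c:1]1[n:6][n:3][n:4](C(C)C)[cH:5]1`: N4-C5 and N6-C1 are the two that have to be made, and none is drawn as broken. N4 carries the isopropyl group, N3 stands in the middle of the azide chain, and N6 is its end. C5 is the alkyne carbon with the hydrogen, and C1 is the alkyne carbon with the methylene that leads to the ester group. The product is a five-membered ring of C1, C5, N3, N4 and N6. The step drawn here, read from left to right, is a 1,3-dipolar cycloaddition of an azide to an alkyne.

Before any number is trusted, one has to know where it comes from. The saddle point and the minima on both sides were optimised at B3LYP-D3(BJ)/def2-SVP, and every other level here is a single point on those geometries. The setting, unless another is named: electronic energy, B3LYP-D3(BJ)/def2-SVP, the gas phase, with a barrier measured from the separated molecules. Two questions stay open. How far does the barrier differ from that level at each of the others? And how high is it at each of them?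

Begin with the two levels that differ from the geometry's own in basis set. As computed, from B3LYP-D3(BJ)/def2-SVP to B3LYP-D3(BJ)/6-31G(d)//B3LYP-D3(BJ)/def2-SVP the barrier, counted from the separated molecules, falls by 1.1 kcal/mol; both barriers are in electronic energy in the gas phase. For the other basis set, from B3LYP-D3(BJ)/def2-SVP to B3LYP-D3(BJ)/def2-TZVP//B3LYP-D3(BJ)/def2-SVP the barrier, counted from the separated molecules, rises by 3.6 kcal/mol; both barriers are in electronic energy in the gas phase. Now take a level with another name and another basis set. In that case, from B3LYP-D3(BJ)/def2-SVP to M06-2X/6-311+G(d,p)//B3LYP-D3(BJ)/def2-SVP the barrier, counted from the separated molecules, rises by 5.6 kcal/mol; both barriers are in electronic energy in the gas phase. Two levels remain, and they share one name across two basis sets. At the first of them, from B3LYP-D3(BJ)/def2-SVP to ωB97X-D/def2-SVP//B3LYP-D3(BJ)/def2-SVP the barrier, counted from the separated molecules, rises by 3.7 kcal/mol; both barriers are in electronic energy in the gas phase. At the second, from B3LYP-D3(BJ)/def2-SVP to ωB97X-D/def2-TZVP//B3LYP-D3(BJ)/def2-SVP the barrier, counted from the separated molecules, rises by 7.5 kcal/mol; both barriers are in electronic energy in the gas phase.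

So far these are shifts, and a shift leaves the height itself unstated. What is the height at each level? In the calculation, the barrier in electronic energy above the separated molecules in the gas phase, always with the saddle point and the minima on both sides as optimised at B3LYP-D3(BJ)/def2-SVP, comes to 14.0 kcal/mol at B3LYP-D3(BJ)/def2-SVP, 12.9 kcal/mol at B3LYP-D3(BJ)/6-31G(d), 17.6 kcal/mol at B3LYP-D3(BJ)/def2-TZVP, 19.6 kcal/mol at M06-2X/6-311+G(d,p), 17.7 kcal/mol at ωB97X-D/def2-SVP and 21.5 kcal/mol at ωB97X-D/def2-TZVP.

What remains to be known is the energy between the two sides of the step. The calculation puts it at a -78.1 kcal/mol reaction energy in electronic energy between the separate, relaxed molecules of the two sides at B3LYP-D3(BJ)/def2-SVP in the gas phase and a -79.1 kcal/mol reaction energy in electronic energy between the separate, relaxed molecules of the two sides at B3LYP-D3(BJ)/6-31G(d)//B3LYP-D3(BJ)/def2-SVP in the gas phase. The next two levels give a -69.5 kcal/mol reaction energy in electronic energy between the separate, relaxed molecules of the two sides at B3LYP-D3(BJ)/def2-TZVP//B3LYP-D3(BJ)/def2-SVP in the gas phase and a -77.2 kcal/mol reaction energy in electronic energy between the separate, relaxed molecules of the two sides at M06-2X/6-311+G(d,p)//B3LYP-D3(BJ)/def2-SVP in the gas phase. The remaining pair gives a -85.2 kcal/mol reaction energy in electronic energy between the separate, relaxed molecules of the two sides at ωB97X-D/def2-SVP//B3LYP-D3(BJ)/def2-SVP in the gas phase and a -76.8 kcal/mol reaction energy in electronic energy between the separate, relaxed molecules of the two sides at ωB97X-D/def2-TZVP//B3LYP-D3(BJ)/def2-SVP in the gas phase.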